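The two reactants as drawn are the diazo compound `CC[CH:1]=[N+:9]=[N-:8]` and the alkyne `COC[C:7]#[C:5]C`. The diazo compound has an ethyl group and a hydrogen on C1, which is double-bonded to N9; N9 bears the positive formal charge and the terminal N8 the negative one. In the alkyne, the triple bond joins C5, which carries a methyl group, to C7, which carries a methoxymethyl group, with the ether oxygen one carbon away from C7. Both alkyne carbons thus carry a carbon substituent, so the two ends of the dipole can meet them in two ways.

Path 2 is drawn as `CC[CH:1]=[N+:9]=[N-:8].COC[C:7]#[C:5]C>>CC[C@H:1]1[N:9]=[N:8][C:5](C)=[C:7]1COC`: C1-C7 and N8-C5 form. Path 1 is drawn as `CC[CH:1]=[N+:9]=[N-:8].COC[C:7]#[C:5]C>>CC[C@H:1]1[N:9]=[N:8][C:7](COC)=[C:5]1C`: C1-C5 and N8-C7 form. Each path makes two new bonds and closes a five-membered ring of C1, N9, N8 and the two alkyne carbons. In both drawn products C1-N9 drops to a single bond, and the triple bond of the alkyne appears as the ring double bond. The paths differ in which alkyne carbon ends up on C1: C7 with its methoxymethyl group on path 2, C5 with its methyl group on path 1.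

From these structures the forecaster reasoned that C1 would be the nucleophilic end of the dipole and N8 the electrophilic end. It reasoned that the inductive pull of the methoxymethyl group would polarise the triple bond and make C5 the better acceptor for C1. The forecaster thought that the methyl group on C5 would push in the same direction and leave C7 the richer carbon for N8. The forecaster argued that pairing the methoxymethyl group with the bare N8 and the methyl group with the ethyl-bearing C1 would also suit the forming ring. The forecaster expected that path 1 would have the lower barrier.

Unless the sentence names something else, read every energy as electronic energy at ωB97M-V/def2-TZVP on geometries from B3LYP-D3(BJ)/def2-SVP in the gas phase and every barrier as measured from the separated molecules. On the two barriers, the blind forecast that path 1 would have the lower barrier does not hold: the barrier in electronic energy above the separated molecules at ωB97M-V/def2-TZVP//B3LYP-D3(BJ)/def2-SVP in the gas phase on path 2, 14.3 kcal/mol, and that on path 1, 14.9 kcal/mol, are about the same. Set side by side, the barrier in electronic energy above the separated molecules at ωB97M-V/def2-TZVP//B3LYP-D3(BJ)/def2-SVP in the gas phase of path 1 and that of path 2 lie 0.6 kcal/mol apart, which counts as about the same. Path 2 and path 1 lie too close to name a winner.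

Attention passes to the transition states themselves. By bond order is meant the Wiberg bond order in the IAO basis, by charge the IAO charge, at B3LYP-D3(BJ)/def2-SVP. At each of them the reacting atoms form a ring of five atoms, and the transition state is early in both paths. The two paths are about the same in the mean share of their change in bond order that the two forming bonds have made, the charge on C1, the charge on N8 and the synchronicity, all at the transition state. The charges on the alkyne carbons can be read for each path. The calculation has C7 with a charge of -0.12 e at the transition state of path 2 and C5 with a charge of -0.06 e. The rival path shows C5 with a charge of -0.08 e at the transition state of path 1 and C7 with a charge of -0.11 e.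

Beyond the transition states lie the two products, and the reaction energy in electronic energy between the separate, relaxed molecules of the two sides at ωB97M-V/def2-TZVP//B3LYP-D3(BJ)/def2-SVP in the gas phase on path 2, -60.1 kcal/mol, and that on path 1, -59.3 kcal/mol, are about the same. For a second pair of barriers, the barrier in electronic energy above the separated molecules at B3LYP-D3(BJ)/def2-SVP in the gas phase on path 2, 11.0 kcal/mol, and that on path 1, 11.7 kcal/mol, are about the same.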